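The forecaster could see two drawn molecules and the list of bonds that change; it could see no number of the calculation. The reaction as drawn is `CC(=O)[C:5]#[N+:4][N-:9]C.COB(OC)[C:7]#[CH:2]>>COB(OC)[c:7]1[n:9](C)[n:4][c:5](C(C)=O)[cH:2]1`.

As drawn, from left to right, this step is a 1,3-dipolar cycloaddition of a nitrile imine to an alkyne.

Partner A is `C[N-:9][N+:4]#[C:5]C(C)=O`, which bears N4, C5 and N9, and partner B is `[CH:2]#[C:7]B(OC)OC`, which bears C2 and C7. In partner A, N4 stands between C5, which carries the acetyl group, and N9, which carries the methyl group. In partner B, C7 carries the boron with its two methoxy groups, and C2 carries a hydrogen. The bonds C5-C2 and N9-C7 form. The product is a five-membered ring.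

What should the transition state look like? The forecaster reasoned that closing this ring would make the step strongly exergonic. It expected the transition state to be early, with the ring still very open.

Which forming bond should be the shorter one? The forecaster thought that the boryl group would polarize the alkyne, but mistook C2 for the more nucleophilic end and C7 for the more electron-poor end, when in fact this π-accepting group makes C2 the more electron-poor end. It reasoned that C5 would engage C2 most strongly, while N9 would trail in its approach to C7. The forecaster expected C5-C2 to be the shorter of the two forming bonds at the transition state.

How high should the climb be? To the forecaster, a dipole of this kind would distort cheaply, and a boryl alkyne should be a reasonable partner. The forecaster thought that lost rotational freedom and the electron-poor character of both partners would add to the climb. The forecaster inferred a figure for the barrier from these points.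

Now the energies. Energies are given in free energy (harmonic, 1 M) at ωB97M-V/def2-TZVP//B3LYP-D3(BJ)/def2-SVP in the gas phase and a barrier is counted from the complex of the two partners, unless something else is named. On the shape of the path, the path runs in one stage. From one end to the other the calculation has a reaction energy that comes to -96.9 kcal/mol in free energy (harmonic, 1 M) between the minima at the two ends of the path at ωB97M-V/def2-TZVP//B3LYP-D3(BJ)/def2-SVP in the gas phase. The calculation gives a barrier that comes to 8.6 kcal/mol in free energy (harmonic, 1 M) above the complex of the two partners at ωB97M-V/def2-TZVP//B3LYP-D3(BJ)/def2-SVP in the gas phase. The blind forecast of 15.0 kcal/mol for the barrier in free energy (harmonic, 1 M) above the complex of the two partners at ωB97M-V/def2-TZVP//B3LYP-D3(BJ)/def2-SVP in the gas phase was 6.4 kcal/mol too high.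

Next, the geometry of the saddle point. The optimised structure has C5-C2 measuring 2.30 Å at the transition state. The forecast of 2.20 Å for C5-C2 was 0.10 Å too short, which counts as a hit. The other forming bond appears as N9-C7 measuring 2.69 Å. The forecast of 2.50 Å for N9-C7 was 0.19 Å too short. For comparison, the product carries C5-C2 measuring 1.41 Å at the product end of the path and N9-C7 measuring 1.39 Å.

What do the frontier orbitals of the separate partners offer? Partner A places the HOMO of partner A at -6.5 eV at B3LYP-D3(BJ)/def2-SVP and the LUMO of partner A at -1.6 eV at B3LYP-D3(BJ)/def2-SVP. Partner B places the HOMO of partner B at -7.7 eV at B3LYP-D3(BJ)/def2-SVP and the LUMO of partner B at -0.4 eV at B3LYP-D3(BJ)/def2-SVP. The gap from the HOMO of partner A to the LUMO of partner B at B3LYP-D3(BJ)/def2-SVP, 6.1 eV, and the gap from the HOMO of partner B to the LUMO of partner A at B3LYP-D3(BJ)/def2-SVP, 6.1 eV, are about the same.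

The last question concerns the electrons at the saddle point. Bond orders and charges come in here: the charges are IAO charges and the bond orders are of Wiberg's kind, in the IAO basis, at B3LYP-D3(BJ)/def2-SVP. The computed structure has a bond order of 0.19 for C5-C2 at the transition state and a bond order of 0.07 for N9-C7. In the same structure the calculation finds a bond order of 2.00 for C5-N4 and a bond order of 2.69 for C2-C7. Between the partners, partner A has given up 0.04 e of charge at the transition state, and partner B has taken up 0.04 e of charge at the transition state. C5-C2 stands at 14% of its change in bond order at the transition state, and N9-C7 stands at 5% of its change in bond order. The two forming bonds have made 10% of their change in bond order on average. The blind forecast that the transition state would be early holds: the transition state is early.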